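The exam question is to follow the step `C=C[N:3]=[N+:5]=[N-:8].COC(=O)C[C:9]#[C:6]C>>C=C[n:3]1[n:5][n:8][c:9](CC(=O)OC)[c:6]1C` from its reactant end to its product end, and to state the height of its barrier and the place of its transition state.

The answer starts at the reactant end, with two separate molecules, the azide `C=C[N:3]=[N+:5]=[N-:8]` and the alkyne `C[C:6]#[C:9]CC(=O)OC`. In the azide a chain of three nitrogen atoms runs N3, N5, N8. N3 carries the vinyl group, N5 in the middle bears the formal positive charge, and the terminal N8 bears the formal negative charge. In the alkyne the triple bond joins C9 and C6. C9 carries a methylene group that leads on to the ester group, and C6 carries a methyl group. The product `C=C[n:3]1[n:5][n:8][c:9](CC(=O)OC)[c:6]1C` holds a five-membered ring with the vinyl group on one of its nitrogen atoms. Every atom of both reactants is found in the product, and two bonds form to make it. N3-C6 joins the nitrogen with the vinyl group to the carbon with the methyl group. N8-C9 joins the terminal nitrogen to the carbon with the ester side chain. C9 and C6 are thus the two carbon atoms that stand in the ring beside N8 and N3. C6-C9 is drawn triple in the alkyne and stands as a ring bond in the product.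

The step drawn here, read from left to right, is a 1,3-dipolar cycloaddition of an azide to an alkyne.

Two conventions hold from here on. The setting, unless another is named: electronic energy, B3LYP-D3(BJ)/def2-SVP, the gas phase, with a barrier measured from the complex of the two partners. Charges are IAO charges and bond orders are Wiberg bond orders in the IAO basis.

The atoms to look at on the path are the two pairs that are to bond, N3 with C6 and N8 with C9. 2% of the way along the stretch of the path in which the bonds change, the electronic energy at B3LYP-D3(BJ)/def2-SVP in the gas phase lies 14.3 kcal/mol above the complex of the two partners; N3-C6 measures 2.52 Å (bond order 0.06), N8-C9 measures 2.52 Å (0.07).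

Where does the transition state lie? 28% of the stretch of the path in which the bonds change lies before the transition state.

Is that early or late? Early or late is judged here by the bond orders: on average the two forming bonds have come 20% of their way at the transition state (early under 40%, late over 60%), which makes it early; the place on the way, in per cent of the stretch, is a second measure. The path has a single stage.

How high is the barrier? The transition state has a barrier of 18.5 kcal/mol at B3LYP-D3(BJ)/def2-SVP in the gas phase, in electronic energy, above the complex of the two partners. Beside it stands a barrier of 23.2 kcal/mol at ωB97M-V/def2-TZVP//B3LYP-D3(BJ)/def2-SVP in the gas phase, in electronic energy, above the complex of the two partners.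

The pairs to read once more are N3 with C6 and N8 with C9. 28% of the way along the stretch of the path in which the bonds change, the electronic energy at B3LYP-D3(BJ)/def2-SVP in the gas phase lies 18.5 kcal/mol above the complex of the two partners; N3-C6 measures 2.30 Å (bond order 0.22), N8-C9 measures 2.15 Å (0.29).

The point at 28% of that stretch is not the path's end: its energy stands 86.1 kcal/mol above the minimum at the product end of the path. The step has a reaction energy of -67.6 kcal/mol at B3LYP-D3(BJ)/def2-SVP in the gas phase, in electronic energy, between the minima at the two ends of the path.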